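Start with the groups on the reacting atoms in `CC(C)/[CH:6]=[S+:3]/[O-:8].CS(=O)(=O)[C:9](C)=[CH2:2]>>CC(C)[C@@H:6]1[S:3][O:8][C@:9](C)(S(C)(=O)=O)[CH2:2]1`. As drawn, from left to right, this step is a 1,3-dipolar cycloaddition of a sulfine (a thiocarbonyl oxide) to an alkene. The sulfine `CC(C)/[CH:6]=[S+:3]/[O-:8]` offers three reacting atoms in a row: C6, S3 and O8. C6 carries an isopropyl group and one hydrogen, and it is double-bonded to S3. S3 has a formal plus charge and bears only C6 and O8. O8 is a terminal oxygen with a formal minus charge. The alkene `[CH2:2]=[C:9](C)S(C)(=O)=O` has its double bond between C2 and C9. C2 is a methylene end with two hydrogens. C9 has no hydrogen: it holds a methyl group and a methylsulfonyl group, joined through the sulfonyl sulfur. That sulfur keeps its two oxygens and its own methyl group, and none of its bonds is among those that change. The labels pair the ends of the two molecules: the methylene end C2 meets the carbon end of the sulfine, C6, and the oxygen end O8 meets the substituted carbon C9. Two bonds form, C6-C2 and O8-C9. C6-S3 drops to a single bond. C2-C9 drops to a single bond. What is new in `CC(C)[C@H:6]1[CH2:2][C@@:9](C)(S(C)(=O)=O)[O:8][S:3]1` is a neutral five-membered ring holding one sulfur and one oxygen side by side, with the formal charges gone. C6 now bears the new bond to C2, and C9 the new bond to O8; both carbons are drawn as stereocentres. Counted from the complex of the two partners: electronic energies, gas phase, geometries from B3LYP-D3(BJ)/def2-SVP throughout. The two molecules first bind to a complex that lies 11.5 kcal/mol below them at B3LYP-D3(BJ)/def2-SVP; from the separated molecules the saddle point stands at 1.2 kcal/mol: the barriers here count from the complex, where the climb starts. The depth of the complex is no sharp number here: in a double-zeta basis close partners borrow each other's basis functions, and that lowers both the complex and the transition state by a few kcal/mol against the separated molecules. At B3LYP-D3(BJ)/def2-SVP this step's barrier is 12.7 kcal/mol, at B3LYP-D3(BJ)/def2-TZVP 18.4 kcal/mol: a move by +5.7 kcal/mol. The class's own record, 450 steps computed alike: a median move of +5.7 kcal/mol, eight of ten from +4.5 kcal/mol to +6.9 kcal/mol: this step lies inside that span. For a next step of this class computed alike: add the class's median to the barrier at B3LYP-D3(BJ)/def2-SVP and allow for 1.2 kcal/mol: in eight of ten or more of these steps the sum lay that near the barrier at B3LYP-D3(BJ)/def2-TZVP. For this step the sum is 18.4 kcal/mol and the barrier at B3LYP-D3(BJ)/def2-TZVP 18.4 kcal/mol: 0.0 kcal/mol apart, within the allowance; without the median added the miss is 5.7 kcal/mol; this step is one of the 450 steps counted.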